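In `C[Si-:8](C)[S@H+:4]CCc1ccccc1>>C[SiH:8](C)[S:4]CCc1ccccc1`, the bond to be made is Si8-H4 and the bond to be broken is S4-H4. The step drawn here, read from left to right, is a shift of a hydrogen from sulfur to silicon in the Lewis adduct of a silylene with a single thiol molecule, the second half of the insertion into the S-H bond, computed in the gas phase. The reactant `C[Si-:8](C)[SH+:4]CCc1ccccc1` is one molecule with two neighbouring formal charges, minus on Si8 and plus on S4, and the two cancel to a neutral whole. Si8 carries two methyl groups and S4, three partners in all. S4 has three partners as well: Si8, H4 and a carbon chain. That chain runs through two methylene groups to a phenyl ring that bears nothing else. The product `C[SiH:8](C)[S:4]CCc1ccccc1` carries no formal charge on any atom. Its Si8 has four partners, the two methyl groups, S4 and the former H4, and its S4 has two, Si8 and the chain. H4 passes from S4 to Si8 inside the one molecule, and neither side of the drawing holds a second molecule. Barriers are told in electronic energy, at B3LYP-D3(BJ)/def2-SVP; barriers are heights above the reactant at its lowest located minimum; no structure was relaxed in a solvent model: each such model acts on the gas-phase geometries as they are. This step's barrier is 11.4 kcal/mol in the gas phase and 12.9 kcal/mol in a conductor-like polarizable continuum model of acetonitrile; that makes a shift of +1.5 kcal/mol. Taking the 141 counted steps of the class together, the shift of the barrier has +3.7 kcal/mol as its median and +2.8 kcal/mol to +4.6 kcal/mol as the span of eight in ten; this step is one of the counted; it lies below that span. For a further step that belongs to this class, add 3.7 kcal/mol to the value in the gas phase, and the result estimates that step's barrier in the conductor-like model of acetonitrile; that estimate has a margin of 0.9 kcal/mol, the span's greatest distance from the median; no error of a continuum model is in that margin, only the spread of the shift. For the step at hand, 11.4 kcal/mol plus 3.7 kcal/mol gives 15.1 kcal/mol, beside 12.9 kcal/mol computed in the conductor-like model of acetonitrile, a distance of 2.2 kcal/mol, outside the margin; with nothing added the gap would be 1.5 kcal/mol: on this step the rule does worse than leaving the barrier as it is.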